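Take the bonds in `c1cccc(-c2ccc([c:6]c2COCC)N(C[CH:9]=[CH2:7])C(=O)c2cc(OC)c(cc2)S(=O)(=O)N)c1C(F)(F)F>>O(C)c1c(ccc(c1)C(=O)N1c2ccc(-c3c(cccc3)C(F)(F)F)c([c:6]2[C@@H:9]([CH2:7])C1)COCC)S(N)(=O)=O` by their labels: C9-C6 forms, C7-C9 falls to a single bond, and the drawn structures show no bond that breaks. In kind, the step is an attack of an aryl radical on an allyl group that makes a five-membered ring.

What sits on or next to the reacting atoms? In the reactant, C6 is the ring carbon that carries the unpaired electron. It stands between the carbon bearing the ethoxymethyl group and the carbon bearing the amide nitrogen. That nitrogen holds the allyl group, with C9 as its inner alkene carbon and C7 as its methylene end. In the product, the unpaired electron sits on C7. Do the groups around C6 change what this closure costs? And what has to be known about the geometry before any energy is worth asking for?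

A sceptic wants two lengths first: how close are C9 and C6 at the saddle point, and how long is C7-C9 there? The transition state shows a C9-C6 separation of 2.29 Å in the transition structure and C7-C9 at 1.35 Å at the saddle. Against what are these lengths to be read? The alkene bond stands as C7-C9 at 1.32 Å at the reactant end of the path, and the same pair of atoms appears as C7-C9 at 1.48 Å at the path's product end. The new ring bond comes to C9-C6 at 1.53 Å in the path's last minimum.

Only now the energies: how high is the barrier, and where does the step end? For these numbers, gas-phase free energy (1 atm, 298 K, low modes treated after Grimme) is meant, counted from the minimum on the reactant side. The source of both geometries and energies is a neural network potential, OrbMol v2. The closure has a 3.2 kcal/mol barrier. Beside it stands a -30.4 kcal/mol reaction energy from one end of the path to the other. A single initial conformer lies behind the barrier. The potential was trained to match ωB97M-V with def2-TZVPD.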